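The sultine `COc1cccc([C@H:2]2[CH:3]=[CH:7][CH2:8][S@:4](=O)[O:9]2)c1` is a six-membered ring built from C2, C3, C7, C8, S4 and O9. C2 carries a hydrogen and an aryl ring with a methoxy group in the meta position, and it is bonded to the ring oxygen O9. C8, at the other end of the carbon chain, is a methylene group bonded to the sulfur atom S4. S4 bears a second oxygen outside the ring, joined by a double bond, and O9 links S4 to C2. The inner carbons C3 and C7 share the double bond of the ring. The aryl group therefore stands directly on C2, and that ring double bond stands next to C2.

The reaction as drawn runs `COc1cccc([C@H:2]2[CH:3]=[CH:7][CH2:8][S@:4](=O)[O:9]2)c1>>COc1cccc(/[CH:2]=[CH:3]\[CH:7]=[CH2:8])c1.O=[S:4]=[O:9]`. The step drawn here, read from left to right, is a retro-hetero-Diels-Alder loss of sulfur dioxide from a sultine to a diene.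

Reading the two sides against each other, the bonds C8-S4 and C2-O9 break, and S4 and O9 leave as part of the sulfur dioxide. The carbons C2, C3, C7 and C8 stay joined as a chain and end as the diene, which keeps the aryl group on C2. C7-C3 drops to a single bond. C3-C2 rises to a double bond, and C8-C7 rises to a double bond. O9-S4 rises to a double bond. The new double bond between C2 and C3 is drawn with the aryl group and C7 on the same side.

In what follows, unless something else is named, an energy here is an electronic energy at B3LYP-D3(BJ)/def2-SVP in the gas phase, and a barrier is counted from the minimum at the reactant end of the path. This step's numbers are for its endo transition state. By bond order is meant the Wiberg bond order in the IAO basis.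

The bonds to look at are C8-S4 and C2-O9, and on the path from the sultine, at 27% of the stretch of the path in which the bonds change the electronic energy at B3LYP-D3(BJ)/def2-SVP in the gas phase is 15.7 kcal/mol above the minimum at the reactant end of the path, with C8-S4 at 2.08 Å (bond order 0.62), C2-O9 at 1.78 Å (0.63).

Where does the transition state lie? The transition state comes at 44% of the stretch of the path in which the bonds change, and judged by how far the bond changes have come, the transition state is central. How high does it stand? The sultine faces a barrier in electronic energy above the minimum at the reactant end of the path at B3LYP-D3(BJ)/def2-SVP in the gas phase that comes to 19.5 kcal/mol. Beside this figure stands a barrier in electronic energy above the minimum at the reactant end of the path at ωB97M-V/def2-TZVP//B3LYP-D3(BJ)/def2-SVP in the gas phase that comes to 25.4 kcal/mol. Along the path the bonds change in one stage.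

Beyond the saddle point, C2, O9, C8 and S4 are again the atoms to look at: at 51% of the stretch of the path in which the bonds change the electronic energy at B3LYP-D3(BJ)/def2-SVP in the gas phase is 19.0 kcal/mol above the minimum at the reactant end of the path, with C8-S4 at 2.29 Å (bond order 0.36), C2-O9 at 2.11 Å (0.26).

The point at 51% of that stretch is not the path's end: its energy stands 11.6 kcal/mol above the minimum at the product end of the path. The step has a reaction energy of 7.4 kcal/mol in electronic energy between the minima at the two ends of the path at B3LYP-D3(BJ)/def2-SVP in the gas phase.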